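Which bonds have to be made and broken when these two molecules meet, `[BH3-:7][NH3+:8].C[C@H](c1c(F)c(F)c(F)c(F)c1F)[CH:2]=[O:4]>>[BH2:7][NH2:8].C[C@H](c1c(F)c(F)c(F)c(F)c1F)[CH2:2][OH:4]`?

As drawn, from left to right, this step is a transfer of two hydrogens from an amine borane to a carbonyl group.

Start with the labels. H8-O4 and H7-C2 are new on the product side, while H8-N8 and B7-H7 are gone. H8 passes from N8 to O4, and H7 passes from B7 to C2. C2-O4 drops to a single bond.

Now take each molecule in turn. On the left stands the amine borane `[BH3-:7][NH3+:8]`. B7 is joined to N8. B7 carries three hydrogens, H7 among them, and a formal negative charge. N8 also carries three hydrogens, H8 among them, and a formal positive charge.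

Its partner is the aldehyde `C[C@@H]([CH:2]=[O:4])c1c(F)c(F)c(F)c(F)c1F`. C2 carries one hydrogen of its own and a double bond to O4, and its remaining neighbour is a stereogenic carbon. That carbon bears a methyl group, a hydrogen and a benzene ring. The ring has five fluorine atoms, one on every ring carbon except the one joined to the side chain.

On the right stands `[BH2:7][NH2:8]`, with two hydrogens on B7 and two on N8. The drawing puts no formal charge on either of these atoms. Beside it stands the alcohol `C[C@@H]([CH2:2][OH:4])c1c(F)c(F)c(F)c(F)c1F`. Here C2 holds two hydrogens, the former H7 and the one it had in the aldehyde, and O4 holds the former H8 as a hydroxyl group.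

Each reaction energy is taken between the separate, relaxed molecules of the two sides; electronic energies in the gas phase are used throughout; the geometries come from B3LYP-D3(BJ)/def2-SVP and stay the same at both levels. The reaction energy of this step is -26.7 kcal/mol at M06-2X/def2-TZVP, -24.4 kcal/mol at ωB97M-V/def2-TZVP; the shift is +2.3 kcal/mol. For this class (296 counted steps), the shift has its median at +2.3 kcal/mol; +2.0 kcal/mol to +2.7 kcal/mol holds eight of ten; among those counted, this step lies inside that span. Given a further step of the class, add 2.3 kcal/mol to its reaction energy at M06-2X/def2-TZVP to estimate the one at ωB97M-V/def2-TZVP, allowing 0.4 kcal/mol, that span's farthest reach from its median; it is the shift's spread that the margin measures: how near either level comes to the true value is another matter. Worked on this step, -26.7 kcal/mol plus 2.3 kcal/mol makes -24.4 kcal/mol: the value at ωB97M-V/def2-TZVP, to the tenth.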